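What happens to the bonds in `C[n:9]1[n:4][n:3][c:2](-c2ccc(C(F)(F)F)o2)[n:1]1>>C[N-:9][N+:1]#[C:2]c1ccc(C(F)(F)F)o1.[N:4]#[N:3]`, and how far along its path does the saddle point of this step lie?

Start with the bonds that have to go: C2-N3 breaks and N9-N4 breaks. The step drawn here, read from left to right, is a loss of dinitrogen from a 2,5-disubstituted tetrazole to a nitrile imine.

Let us walk round the reactant, `C[n:9]1[n:4][n:3][c:2](-c2ccc(C(F)(F)F)o2)[n:1]1`, atom by atom. It is a five-membered ring of four nitrogens and one carbon. Going round from the nitrogen that bears the methyl group, N9 is bonded to N4, N4 to N3, N3 to C2, C2 to N1, and N1 back to N9. Break the two bonds and the ring comes apart into two fragments. Nothing has to form between atoms that were apart in the reactant.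

One fragment is the pair N3 and N4, which leaves as `N#N`. The bond that already joins these two atoms in the ring is the triple bond of dinitrogen on the right of the arrow. The other fragment is the chain of C2, N1 and N9 in `C[N-:9][N+:1]#[C:2]c1ccc(C(F)(F)F)o1`. There C2-N1 is drawn as a triple bond, N1 carries a formal plus charge, and N9 carries a formal minus charge. N1 and N9 stay bonded to each other on both sides of the arrow.

Now look at what sits on the reacting atoms. N9 bears the methyl group, on both sides of the arrow. N1, N3 and N4 bear no group at all. C2 bears a furan ring, joined through the furan carbon next to the ring oxygen. The other carbon next to that oxygen carries a trifluoromethyl group. Of the two breaking bonds, then, C2-N3 has the carbon with the furan ring at one end, and N9-N4 has the nitrogen with the methyl group at one end.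

In the calculation, a path runs from the saddle point of this step down to both of its ends.

How far a bond has come means the share that it has made of its change in Wiberg bond order between the path's two ends; energies are electronic, at B3LYP-D3(BJ)/def2-SVP, in the gas phase, counted from the minimum at the reactant end of the path. 44.2 kcal/mol up to the saddle point, +22.1 kcal/mol from end to end of the path. At the saddle point C2-N3 measures 1.81 Å (bond order 0.52) and N9-N4 measures 2.13 Å (bond order 0.35). 67%: so far, on the mean, the two breaking bonds have come at the saddle point; over 278 steps of the class, computed alike, the median is 68%, and the middle eight tenths run from 67% to 71%: this step lies at the lower edge of that span, within a point of its end. Of these steps the half with a reaction energy of +19.6 kcal/mol or under has its saddle points at a median of 68%, the other half at 68%: within a point of each other: in this class the two halves do not part; this step is of the more uphill half. Over 159 classes computed alike the classes' saddle points lie at a median of 26% in the most downhill third of the classes, by their median reaction energies (-108.0 kcal/mol to -34.6 kcal/mol), of 39% in the middle third and of 51% in the third at the uphill end (-9.5 kcal/mol to +38.3 kcal/mol); this step's class, at +19.6 kcal/mol, stands in the last third; for related steps textbooks know this direction, the more downhill the earlier the saddle point, as the Hammond postulate. On a next step of this step's class allow for 3 points to either side of the class's median: eight of ten or more of its steps lie within that.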